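The bonds to make and break can be read straight off the labels in `C=CC[N+:9](=[CH2:1])[O-:5].CO/[CH:2]=[CH:6]/C>>C=CC[N:9]1[CH2:1][C@H:6](C)[C@@H:2](OC)[O:5]1`. The step drawn here, read from left to right, is a 1,3-dipolar cycloaddition of a nitrone to an alkene. Two bonds have to be made: C1-C6 and O5-C2. The drawn double bonds are what go: C1-N9 drops to a single bond, and C6-C2 drops to a single bond. The nitrone on the left has N9 as its middle atom, with a formal plus charge; N9 carries the methylene end C1, the oxygen O5 with a formal minus charge, and an allyl group. The alkene partner is an enol ether, drawn trans: C2 carries a methoxy group and one hydrogen, and C6 carries a methyl group and one hydrogen. The product is a neutral five-membered ring running N9, C1, C6, C2, O5 and back to N9, with the allyl group on N9. In that ring, C6 bears the methyl group and C2 bears the methoxy group. C2 has two oxygens on it, O5 and the methoxy oxygen. C6 and C2 are both stereocentres, each with its configuration drawn. One set of geometries, optimised at B3LYP-D3(BJ)/def2-SVP, serves both levels; the comparison is of electronic energies in the gas phase; a reaction energy is the difference between the separate, relaxed molecules of the two sides. This step's reaction energy is -36.6 kcal/mol at B3LYP-D3(BJ)/def2-SVP and -40.9 kcal/mol at ωB97M-V/def2-TZVP: a shift of -4.3 kcal/mol. Among the 482 steps counted for this class, shifts run from -6.0 kcal/mol to -2.4 kcal/mol in eight cases of ten, with a median of -3.8 kcal/mol; among those counted, this step lies inside that span. For a further step of this class, its reaction energy at B3LYP-D3(BJ)/def2-SVP less 3.8 kcal/mol stands for the one at ωB97M-V/def2-TZVP; 2.2 kcal/mol is the margin (how far that span reaches from its median); what the margin covers is the shift's spread among the counted steps, not the error of either level. Applied to this step, the rule turns -36.6 kcal/mol into -40.4 kcal/mol (less 3.8 kcal/mol); the calculation at ωB97M-V/def2-TZVP has -40.9 kcal/mol, a gap of 0.5 kcal/mol, inside the margin.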